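`Br[C:5]#[N+:7][O-:2].CC(=O)[C:1]1=[CH:4]C(=O)C=CC1=O`

Bonds to make: C5-C1 forms and O2-C4 forms, and in the same step these two close a new ring. No bond breaks outright. C1-C4 drops to a single bond, and C5-N7 goes from a triple bond to a double bond as drawn.

The small partner is `Br[C:5]#[N+:7][O-:2]`, a chain of C5, N7 and O2 with bromine on C5. N7 carries the formal plus charge and O2 the formal minus charge. C5 has two neighbours, bromine and N7, and no hydrogen.

The other partner is `CC(=O)[C:1]1=[CH:4]C(=O)C=CC1=O`, an acetyl benzoquinone. Its carbon ring has six members. Two of those are carbonyl carbons facing each other across the ring, and two alkene units link them. One alkene unit is the reacting pair C1 and C4. The other has no label and carries a hydrogen on each of its carbons. C1 holds the acetyl group and is bonded to one ring carbonyl carbon. C4 holds one hydrogen and is bonded to the other ring carbonyl carbon.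

The product is `CC(=O)[C@@:1]12C(=O)C=CC(=O)[C@@H:4]1[O:2][N:7]=[C:5]2Br`. Its new five-membered ring runs C1, C4, O2, N7, C5 and back to C1, and it shares the edge between C1 and C4 with the old carbon ring. The acetyl group stays on C1, which now has four carbon neighbours and sits at the ring fusion. C4 keeps its hydrogen and now bears O2. Bromine stays on C5, in the new ring. Both ring carbonyl groups and the unlabelled alkene unit stay in the old ring as they were drawn. C1 and C4 each carry a stereo mark in the drawn product.

A card of this reaction's class is counted over 54 reactions that we have computed ourselves, each with a path that joins its two ends; each is, as drawn, a 1,3-dipolar cycloaddition of a nitrile oxide to an alkene; all of them pair a nitrile oxide with a doubly activated cyclic alkene. The level is ωB97M-V/def2-TZVP//B3LYP-D3(BJ)/def2-SVP in the gas phase, the energies are electronic, and a barrier counts from the separated molecules. From 5.1 kcal/mol to 12.6 kcal/mol run the middle eight tenths of the card's barriers; the median of all is 7.4 kcal/mol. As an estimate for a member left out, the median of the others has a mean absolute error of 2.3 kcal/mol; for 56% of the members it lies within two kcal/mol. For this reaction the estimate, the median of the other members, is 7.5 kcal/mol. Computed for this reaction itself, the barrier is 5.6 kcal/mol. This barrier lies inside the span in which eight of ten of the card's barriers lie. The estimate came out 1.9 kcal/mol too high, a miss about as large as the card's mean error of 2.3 kcal/mol. At the saddle point, C5-C1 measures 2.11 Å to 2.24 Å in eight of ten of the card's reactions, 2.16 Å by the card's estimate and 2.26 Å in the calculation; O2-C4 measures 2.20 Å to 2.38 Å in eight of ten of the card's reactions, 2.29 Å by the card's estimate and 2.17 Å in the calculation. By how far its bonds have changed, this is an early transition state.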